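Shown `C[C:5]1=[C:9](c2ccoc2)[CH2:8]C[CH2:6]1>>C[C:5]1=[CH:6]C[CH:8]=[C:9]1c1ccoc1.[H][H]`, the forecaster thought at once of two hydrogens leaving one ring. What can be read off the drawing before anything is reckoned? The ring of `C[C:5]1=[C:9](c2ccoc2)[CH2:8]C[CH2:6]1` has five atoms. C5 bears the methyl group and C9 bears the furan ring, and these two atoms share the double bond. H8 sits on C8, next to C9, and H6 sits on C6, next to C5. H8-C8 breaks, C6-H6 breaks and H8-H6 forms. C8-C9 rises to a double bond, C5-C6 rises to a double bond, and C9-C5 drops to a single bond. The step drawn here, read from left to right, is a loss of dihydrogen from a five-membered ring (a 1,4-elimination across the ring).

The forecaster reasoned that both carbons would lose their hydrogens in the same motion. It expected the barrier to come from two strong carbon-hydrogen bonds that would have to be largely broken. The forecaster argued that the furan ring on C9 would extend conjugation into the new diene and would ease the barrier somewhat. At the saddle point the two breaking bonds should be clearly stretched, and the forming bond should still be longer than in free dihydrogen. The forecaster concluded that the transition state should lie late, because the step would be uphill and those carbon-hydrogen bonds would have to be mostly broken.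

A sceptic wants the terms fixed before any energy is quoted: what follows is electronic energy at ωB97X-D/def2-SVP on geometries from B3LYP-D3(BJ)/def2-SVP in the gas phase, with each barrier counted from the reactant at its lowest located minimum, wherever nothing else is named. What separates the two ends of the step? The calculation places between them a reaction energy of 36.9 kcal/mol in electronic energy between the separate, relaxed molecules of the two sides at ωB97X-D/def2-SVP//B3LYP-D3(BJ)/def2-SVP in the gas phase. Can the medium alter the height of the saddle point? At B3LYP-D3(BJ)/def2-SVP, in electronic energy, the SMD (solvation model based on density) continuum model of acetonitrile in place of the gas phase moves the barrier, counted from the reactant at its lowest located minimum, by 0.5 kcal/mol: the two values count as about the same. And how much does the height hang on the choice of method? The barrier in electronic energy above the reactant at its lowest located minimum in the gas phase, always with the saddle point and the minima on both sides as optimised at B3LYP-D3(BJ)/def2-SVP, comes to 60.8 kcal/mol at B3LYP-D3(BJ)/def2-SVP, 66.0 kcal/mol at M06-2X/6-311+G(d,p), 64.6 kcal/mol at ωB97M-V/def2-TZVP, 66.7 kcal/mol at ωB97X-D/6-311+G(d,p) and 66.7 kcal/mol at ωB97X-D/def2-SVP. The blind forecast of 66.0 kcal/mol for the barrier in electronic energy above the reactant at its lowest located minimum at ωB97X-D/def2-SVP//B3LYP-D3(BJ)/def2-SVP in the gas phase turned out 0.7 kcal/mol too low, which counts as a hit.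

A height means little until the structure at the top is shown to be a true saddle point, and the test of that lies in its vibrations. The optimised structure has a single imaginary frequency of 1393i cm-1. Which bonds carry that motion? Of the stretching of the three forming and breaking bonds in the imaginary mode, H8-H6 makes up 40%; of the stretching of the three forming and breaking bonds in the imaginary mode, H8-C8 makes up 29%; of the stretching of the three forming and breaking bonds in the imaginary mode, C6-H6 makes up 30%.

Now each bond in turn, beginning with the one being made. The computed geometry has H8-H6 at 0.99 Å at the transition state, and the path ends with H8-H6 at 0.76 Å at the product end of the path. The blind forecast of 1.02 Å for H8-H6 at the transition state turned out 0.03 Å too long, which counts as a hit.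

What of the carbon that gives up H8? This side of the ring begins with H8-C8 at 1.11 Å at the reactant end of the path and reaches H8-C8 at 1.56 Å at the transition state. The forecast of 1.48 Å for H8-C8 turned out 0.08 Å too short, which counts as a hit.

The opposite side of the ring still needs checking. There the path begins with C6-H6 at 1.11 Å at the reactant end of the path and reaches C6-H6 at 1.59 Å at the transition state. Are the two sides alike? H8-C8 at the transition state, 1.56 Å, and C6-H6, 1.59 Å, are about the same.

Lengths are one measure, and the next one needs its definition: the charges are IAO charges and the bond orders are of Wiberg's kind, in the IAO basis, at B3LYP-D3(BJ)/def2-SVP. For the three bonds that are made or broken, the saddle point has H8-H6 with a bond order of 0.48 at the transition state, H8-C8 with a bond order of 0.40 and C6-H6 with a bond order of 0.39. Inside the ring it has C8-C9 with a bond order of 1.34, C5-C6 with a bond order of 1.38 and C9-C5 with a bond order of 1.39.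

Does charge move as well? On the departing hydrogen the path has 0.12 e on H8 at the reactant end of the path, and then 0.01 e on H8 at the transition state. On the carbon it leaves, the path has -0.24 e on C8 at the reactant end of the path, and then -0.16 e on C8 at the transition state.

One question remains: where on the way from reactant to product does the saddle point stand? Each bond has to be asked separately. H8-H6 has made 49% of its change in bond order. H8-C8 has made 57% of its change in bond order. C6-H6 has made 59% of its change in bond order. C6-H6 and H8-C8 are about equally far along at the transition state. On average the three forming and breaking bonds stand at 55% of their change in bond order at the transition state. The blind forecast that the transition state would be late does not hold: the saddle point is central.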